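`COC(=O)[C:2]1=[CH:8][C@@H:5]2[C@H](C(F)(F)F)[C@H](C)[C@H:9]1[O:7][C:4]2=O`

C5-C4 and C9-O7 are the two bonds that have to break in `COC(=O)[C:2]1=[CH:8][C@@H:5]2[C@H](C(F)(F)F)[C@H](C)[C@H:9]1[O:7][C:4]2=O>>COC(=O)[C:2]1=[CH:9][C@@H](C)[C@@H](C(F)(F)F)[CH:5]=[CH:8]1.O=[C:4]=[O:7]`, and C5-C8, C2-C9 and O7-C4 are where new bonding has to be made. As drawn, from left to right, this step is a retro-Diels-Alder loss of carbon dioxide from the bicyclic adduct of a 2-pyrone and an alkene.

Notes to self, going through the reactant atom by atom. C5 and C9 are the bridgeheads of the bicyclic skeleton, and three bridges of two atoms each run between them. One bridge is C8 and C2, joined by a double bond, with C8 bonded to C5 and C2 bonded to C9. The second is the lactone bridge: C9 carries O7, O7 carries C4, and C4 is a carbonyl carbon bonded to C5. The third is a saturated pair of ring carbons, one bearing a trifluoromethyl group and the other a methyl group. Any two bridges close a six-membered ring with the bridgeheads.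

Now the bond changes, one at a time. C5-C4 breaks and C9-O7 breaks, and that removes the whole lactone bridge. C4 leaves with O7 and its carbonyl oxygen as carbon dioxide, and O7-C4 rises to a double bond. On the ring side, C5-C8 rises to a double bond, C2-C9 rises to a double bond, and C8-C2 drops to a single bond. No two atoms that are unbonded in the reactant end up bonded.

The other product is a six-membered carbocycle, with ring atoms C2, C9, the methyl-bearing carbon, the trifluoromethyl-bearing carbon, C5 and C8. Its two double bonds are linked through C8-C2, a conjugated diene with C5 and C9 at the termini and C2 and C8 on the inside.

What sits at the reacting atoms: C2 bears the methyl ester group and carries no hydrogen, so the ester stands on an inner carbon of the new diene. C5, C8 and C9 each carry one hydrogen. The ring carbon with the trifluoromethyl group is bonded to C5, and the ring carbon with the methyl group is bonded to C9. The two breaking bonds are thus a carbon-carbon bond at C5 and a carbon-oxygen bond at C9, each with a different neighbour.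

Energies are electronic, at B3LYP-D3(BJ)/def2-SVP in the gas phase, counted from the minimum at the reactant end of the path; how far a bond has come means the share made of its change in Wiberg bond order between the path's two ends. The barrier comes to 33.5 kcal/mol, the reaction energy to -7.5 kcal/mol. The saddle point has C5-C4 at 1.83 Å (bond order 0.54) and C9-O7 at 2.17 Å (bond order 0.27). 56%: so far, on the mean, the two breaking bonds have come at the saddle point; over 246 steps of the class, computed alike, the median is 54%, and the middle eight tenths run from 53% to 55%: this step lies at the upper edge of that span, within a point of its end. Cut in two at their median reaction energy, -9.5 kcal/mol, these steps stand so: the more downhill half has its saddle points at a median of 54%, the other half at 54%: within a point of each other: in this class the two halves do not part; this step is of the less downhill half. Three classes, computed alike and ordered by their median reaction energies, each with that median and, behind it, the median of how far the bonds have come at its saddle points: a 1,3-dipolar cycloaddition of a nitrile oxide to a thiocarbonyl group, 72 steps: -35.0 kcal/mol, 23%; this step's class, 246 steps: -9.5 kcal/mol, 54%; a [1,7]-sigmatropic hydrogen shift, 381 steps: -0.7 kcal/mol, 50%. Of every 100 steps of this step's class 0 have the bond in C5-C4's place further along at the saddle point, 100 the one in C9-O7's place, and in 0 the two are level or no call can be made; in this step C9-O7 is the further along. Within one point of the median of this step's class: there lie eight of ten or more of its steps, and so much a next step of the class has to allow for. At the more reliable ωB97M-V/def2-TZVP the median reaction energy for the 1,3-dipolar cycloaddition of a nitrile oxide to a thiocarbonyl group would be about -45 kcal/mol in place of -35.0 kcal/mol.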